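`CO/[CH:2]=[CH:1]/[CH:7]=[CH2:3].Clc1ccccc1[CH:4]=[O:9]`

Start with the ring of six reacting atoms at the exo saddle point: C2, C1, C7, C3, O9 and C4. Here is the reaction as drawn: `CO/[CH:2]=[CH:1]/[CH:7]=[CH2:3].Clc1ccccc1[CH:4]=[O:9]>>CO[C@@H:2]1[CH:1]=[CH:7][CH2:3][O:9][C@H:4]1c1ccccc1Cl`. The step drawn here, read from left to right, is a hetero-Diels-Alder reaction of a diene with a heterodienophile.

What can you read off the structures? The chain of C2, C1, C7 and C3 belongs to `[CH2:3]=[CH:7]/[CH:1]=[CH:2]/OC`, with the methoxy group on C2 and a methylene end at C3. C4 and O9 are the carbon and the oxygen of the carbonyl group of `[O:9]=[CH:4]c1ccccc1Cl`. Which atom meets which? Look at the product, `CO[C@@H:2]1[CH:1]=[CH:7][CH2:3][O:9][C@H:4]1c1ccccc1Cl`: C2 meets C4, and C3 meets O9. Two bonds form, C2-C4 and C3-O9. C4-O9 drops to a single bond. C2-C1 and C7-C3 each drop to a single bond, and C1-C7 rises to a double bond.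

Now, where do the structures come from? The saddle point and the minima on both sides were optimised at B3LYP-D3(BJ)/def2-SVP, in the gas phase, and every other level you meet here is a single point on those geometries. That leaves you three questions. How high is the barrier at each level? How far does the number differ from one level to the next? What does the reaction energy come to?

For what comes now, energies are given in electronic energy at B3LYP-D3(BJ)/def2-SVP in the gas phase and a barrier is counted from the separated molecules, unless something else is named.

Take the shifts in turn, one level at a time. With B3LYP-D3(BJ)/def2-SVP as the reference, M06-2X/6-31G(d)//B3LYP-D3(BJ)/def2-SVP gives a barrier, counted from the separated molecules, that is 1.9 kcal/mol higher, in electronic energy in the gas phase. Keep the name of that method and change its basis set, and with B3LYP-D3(BJ)/def2-SVP as the reference, M06-2X/def2-TZVP//B3LYP-D3(BJ)/def2-SVP gives a barrier, counted from the separated molecules, that is 5.5 kcal/mol higher, in electronic energy in the gas phase. Last of all comes a different method, and with B3LYP-D3(BJ)/def2-SVP as the reference, ωB97X-D/def2-SVP//B3LYP-D3(BJ)/def2-SVP gives a barrier, counted from the separated molecules, that is 4.7 kcal/mol higher, in electronic energy in the gas phase.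

And the barriers themselves, in the same order of levels? In the calculation, keeping the structures of the saddle point and of the minima on both sides as B3LYP-D3(BJ)/def2-SVP gave them, the barrier in electronic energy above the separated molecules in the gas phase is 22.3 kcal/mol at B3LYP-D3(BJ)/def2-SVP, 24.2 kcal/mol at M06-2X/6-31G(d), 27.8 kcal/mol at M06-2X/def2-TZVP and 27.0 kcal/mol at ωB97X-D/def2-SVP.

Now turn to the two ends of the path. For the step as a whole, the geometry's own level gives a reaction energy of -16.7 kcal/mol in electronic energy between the separate, relaxed molecules of the two sides at B3LYP-D3(BJ)/def2-SVP in the gas phase. Next comes a reaction energy of -24.1 kcal/mol in electronic energy between the separate, relaxed molecules of the two sides at M06-2X/6-31G(d)//B3LYP-D3(BJ)/def2-SVP in the gas phase. Then you have a reaction energy of -19.1 kcal/mol in electronic energy between the separate, relaxed molecules of the two sides at M06-2X/def2-TZVP//B3LYP-D3(BJ)/def2-SVP in the gas phase. The last entry is a reaction energy of -22.5 kcal/mol in electronic energy between the separate, relaxed molecules of the two sides at ωB97X-D/def2-SVP//B3LYP-D3(BJ)/def2-SVP in the gas phase.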